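`[CH2:8]=[S+:4][O-:6].C/[CH:7]=[CH:9]\c1cccc(C#N)c1>>C[C@@H:7]1[O:6][S:4][CH2:8][C@@H:9]1c1cccc(C#N)c1`

`[CH2:8]=[S+:4][O-:6].C/[CH:7]=[CH:9]\CO>>C[C@@H:7]1[O:6][S:4][CH2:8][C@@H:9]1CO`

Each of the two reactions drawn here, read from left to right, is a 1,3-dipolar cycloaddition of a sulfine (a thiocarbonyl oxide) to an alkene.

The single change between the two structures is the group on C9. The 3-cyanophenyl member carries there a benzene ring with a cyano group meta to the ring carbon bonded to C9; the hydroxymethyl member carries a methylene carbon bearing a hydroxyl group. This group stands directly on a reacting atom: C9 is an alkene carbon that gains a bond. The sulfine is the same in both reactions. Its methylene carbon C8 is doubly bonded to S4, which has a formal positive charge and bears O6 with a formal negative charge. Each alkene has its double bond between C7 and C9, with a methyl group on C7 drawn cis to the varied group on C9. In both reactions, two bonds form: C8-C9 forms between the methylene end of the sulfine and the alkene, and O6-C7 forms between the sulfine oxygen and the other alkene carbon. C8-S4 drops to a single bond, and C9-C7 drops to a single bond. Each product is an uncharged, saturated five-membered ring running through O6, S4, C8, C9 and C7, with the methyl group on C7 and the varied group on C9; both of these carbons are drawn as stereocentres.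

The zero of both barriers is the separated molecules; the geometries come from B3LYP-D3(BJ)/def2-SVP for both levels; a gap is called only where it is larger than 1.0 kcal/mol; the numbers compared are electronic energies in the gas phase. At B3LYP-D3(BJ)/def2-SVP, the 3-cyanophenyl member has a barrier of 8.5 kcal/mol and the hydroxymethyl member one of 7.3 kcal/mol: the hydroxymethyl member has the lower barrier, by 1.2 kcal/mol. At ωB97M-V/def2-TZVP one finds a barrier of 19.7 kcal/mol for the 3-cyanophenyl member and of 16.8 kcal/mol for the hydroxymethyl member; between the two lies a gap of 2.9 kcal/mol, the hydroxymethyl member being the lower. With the change of level the 3-cyanophenyl member's barrier moves by +11.2 kcal/mol and the hydroxymethyl member's by +9.5 kcal/mol; with its sign, as the hydroxymethyl member's barrier less the 3-cyanophenyl member's, the gap reads -1.2 kcal/mol and then -2.9 kcal/mol: a move of 1.7 kcal/mol. Over 450 counted pairs, made of 356 reactions of this class, by size, the median move is 11.6 kcal/mol for a barrier and 0.7 kcal/mol for a gap, and eight gaps of ten move by 1.2 kcal/mol or less; of the 302 pairs whose gap is called at B3LYP-D3(BJ)/def2-SVP, the order at ωB97M-V/def2-TZVP is the same in 254, the reverse in none and too close to call in 48; the class's count takes in this pair too. For a further pair of this class, carry the gap over from B3LYP-D3(BJ)/def2-SVP to ωB97M-V/def2-TZVP unchanged and allow 1.2 kcal/mol, which covers eight cases of ten; a single barrier is another matter: its median move, 11.6 kcal/mol, is at least twice the gap's, 0.7 kcal/mol; these numbers are on the change of level alone, not on how true either level is. This pair's own move of the gap, 1.7 kcal/mol, lies beyond the 1.2 kcal/mol that covers eight cases of ten; and the order stands: the lower barrier is the hydroxymethyl member's at B3LYP-D3(BJ)/def2-SVP and at ωB97M-V/def2-TZVP.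

How often such an estimate holds was counted on some computed cases of the class; for further cases it may hold less often.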